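Start with the groups on the reacting atoms, in the step as drawn: `CC[CH:3]=[N+:4]=[N-:8].C[C:9](C)=[N:6]CC#N>>CC[C@@H:3]1[N:4]=[N:8][N:6](CC#N)[C:9]1(C)C`. As drawn, from left to right, this step is a 1,3-dipolar cycloaddition of a diazo compound to an imine. The diazo compound `CC[CH:3]=[N+:4]=[N-:8]` carries an ethyl group and one hydrogen on C3, and C3 is double-bonded to N4, which bears the positive formal charge; the terminal N8 bears the negative one. The imine `C[C:9](C)=[N:6]CC#N` has two methyl groups on C9, and its nitrogen N6 carries a methylene group that leads on to a cyano group. Two bonds form: C3-C9 joins the carbon of the diazo compound to the imine carbon, and N8-N6 joins the terminal nitrogen to the imine nitrogen. C3-N4 drops to a single bond, and C9-N6 drops to a single bond. The product `CC[C@@H:3]1[N:4]=[N:8][N:6](CC#N)[C:9]1(C)C` is a five-membered ring of C3, N4, N8, N6 and C9, with no formal charges. It is drawn with a defined configuration at C3. One level serves throughout, B3LYP-D3(BJ)/def2-SVP, and the energies are electronic; every barrier is taken from the separated molecules; every structure stays as optimised in the gas phase; a solvent model changes the energy alone. From a conductor-like polarizable continuum model of acetonitrile to the SMD (solvation model based on density) continuum model of acetonitrile this step's barrier goes from 13.9 kcal/mol to 13.7 kcal/mol; that makes a shift of -0.2 kcal/mol. Among the steps counted for the class, 65 in all, the shifts centre on a median of -0.9 kcal/mol, with eight of ten inside -1.5 kcal/mol to -0.4 kcal/mol; this step belongs to those counted and lies above that span. Should a further step of the class come up, take 0.9 kcal/mol off the value in the conductor-like model of acetonitrile, and the result estimates that step's barrier in the SMD model of acetonitrile, plus or minus 0.6 kcal/mol, the span's greatest distance from the median; the margin is as wide as the shift scatters in the class and says nothing of a model's accuracy; the margin of this class is larger than half of its median shift (0.6 kcal/mol against 0.9 kcal/mol): in eight of ten counted steps the barrier shifts the same way, by -1.5 kcal/mol at one end and -0.4 kcal/mol at the other. Carried out on this step, the rule gives 13.9 kcal/mol less 0.9 kcal/mol, that is 13.0 kcal/mol; the barrier computed in the SMD model of acetonitrile is 13.7 kcal/mol; the two lie 0.7 kcal/mol apart, outside the margin; had nothing been taken off, only 0.2 kcal/mol would lie between the two: this step is served better without the rule.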